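Which groups sit on the reacting atoms? In `c1ccc([CH:9]=[N+:8]=[N-:5])cc1` the carbon C9 bears a phenyl ring and one hydrogen, and N8 and N5 continue from it as the diazo chain. In `c1cc(C[C:4]#[CH:2])co1` the terminal carbon C2 bears a hydrogen, and C4 bears a methylene group that leads to a furan ring. The whole step as drawn is `c1ccc([CH:9]=[N+:8]=[N-:5])cc1.c1cc(C[C:4]#[CH:2])co1>>c1ccc([C@H:9]2[N:8]=[N:5][CH:2]=[C:4]2Cc2ccoc2)cc1`.

As drawn, from left to right, this step is a 1,3-dipolar cycloaddition of a diazo compound to an alkyne.

What must change? Two bonds form, C9-C4 and N5-C2, and a ring of five atoms closes in the product. C9-N8 drops to a single bond, and C2-C4 drops from a triple to a double bond. In that ring C9 keeps the phenyl ring and C4 keeps the methylene group.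

How high should the climb be? The forecaster reasoned that the alkyne was essentially unactivated, with only an alkyl substituent. The forecaster expected the raised occupied orbital of the dipole to drive the interaction. Phenyl conjugation in the dipole was expected to help, and the loss of that conjugation at C9 in the product was expected to offset part of the stabilisation. The barrier would then lie above that of an activated acceptor alkyne. The forecaster reasoned that exchanging a carbon-carbon pi bond and the cumulene for two sigma bonds and a ring would give off energy.

Now for the climb itself, and the convention behind it: unless something else is named, barriers are counted from the separated molecules and given in electronic energy, in the gas phase, at ωB97M-V/def2-TZVP//B3LYP-D3(BJ)/def2-SVP. The calculation arrives at a barrier that comes to 16.2 kcal/mol above the separated molecules, in electronic energy at ωB97M-V/def2-TZVP//B3LYP-D3(BJ)/def2-SVP in the gas phase. The blind forecast of 19.0 kcal/mol for the barrier in electronic energy above the separated molecules at ωB97M-V/def2-TZVP//B3LYP-D3(BJ)/def2-SVP in the gas phase turned out 2.8 kcal/mol too high.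

What if the count starts at the minimum that the two partners form on meeting? That starting point carries a barrier that comes to 23.5 kcal/mol above the complex of the two partners, in electronic energy at ωB97M-V/def2-TZVP//B3LYP-D3(BJ)/def2-SVP in the gas phase. As for the gap between the two starting points, counted from the complex of the two partners the barrier in electronic energy at B3LYP-D3(BJ)/def2-SVP in the gas phase is 9.0 kcal/mol higher than counted from the separated molecules. The depth of the complex is no sharp number here: in a double-zeta basis close partners borrow each other's basis functions, and that lowers both the complex and the transition state by a few kcal/mol against the separated molecules.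

How much does the number depend on the method? On the geometries optimised at B3LYP-D3(BJ)/def2-SVP, the saddle point's and those of the minima on both sides, the barrier in electronic energy above the separated molecules in the gas phase comes to 12.0 kcal/mol at B3LYP-D3(BJ)/def2-SVP, 22.8 kcal/mol at B3LYP/6-31G(d), 10.0 kcal/mol at B3LYP-D3(BJ)/6-31G(d), 18.4 kcal/mol at ωB97X-D/def2-TZVP and 16.2 kcal/mol at ωB97M-V/def2-TZVP. Set against the geometry's own level, in electronic energy in the gas phase, the change from B3LYP-D3(BJ)/def2-SVP to B3LYP/6-31G(d)//B3LYP-D3(BJ)/def2-SVP raises the barrier, counted from the separated molecules, by 10.8 kcal/mol. With dispersion kept in the same small basis, in electronic energy in the gas phase, the change from B3LYP-D3(BJ)/def2-SVP to B3LYP-D3(BJ)/6-31G(d)//B3LYP-D3(BJ)/def2-SVP lowers the barrier, counted from the separated molecules, by 2.0 kcal/mol. For the remaining comparison, in electronic energy in the gas phase, the change from B3LYP-D3(BJ)/def2-SVP to ωB97X-D/def2-TZVP//B3LYP-D3(BJ)/def2-SVP raises the barrier, counted from the separated molecules, by 6.4 kcal/mol.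

Where does the step lead? The step delivers a reaction energy that comes to -46.1 kcal/mol between the minima at the two ends of the path, in electronic energy at ωB97M-V/def2-TZVP//B3LYP-D3(BJ)/def2-SVP in the gas phase. Another level gives a reaction energy that comes to -41.6 kcal/mol between the minima at the two ends of the path, in electronic energy at B3LYP-D3(BJ)/def2-SVP in the gas phase. The step also has a reaction energy that comes to -54.7 kcal/mol between the separate, relaxed molecules of the two sides, in electronic energy at ωB97M-V/def2-TZVP//B3LYP-D3(BJ)/def2-SVP in the gas phase. The blind forecast of -38.0 kcal/mol for the reaction energy in electronic energy between the separate, relaxed molecules of the two sides at ωB97M-V/def2-TZVP//B3LYP-D3(BJ)/def2-SVP in the gas phase turned out 16.7 kcal/mol too high.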